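When the carbon radical of the substrate meets the acrylonitrile, how far apart do the two reacting carbons stand at the transition state, and what is the barrier?

The reaction as drawn is `c1c2c(sc1CNC[CH:1]C)c(ccc2)-c1cc2ccccc2cc1.N#C[CH:5]=[CH2:8]>>c1cc2c(sc(c2)CNC[C@@H:1](C)[CH2:8][CH:5]C#N)c(-c2ccc3ccccc3c2)c1`. What happens here is an addition of a carbon radical to an alkene that carries an acceptor group.

In the substrate, C1 is the radical carbon. It bears a methyl group and a methylene group, and that methylene group runs through a secondary amine nitrogen and a second methylene group to a benzothiophene ring with a naphthyl substituent. In the acrylonitrile, C8 is the terminal methylene carbon and C5 is the alkene carbon that bears the cyano group. One bond forms, C1-C8, and none breaks. C8-C5 drops to a single bond. In the product, C5 is the radical carbon, next to the cyano group.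

Two questions open up from these structures: how long is C1-C8 in the transition structure, and how far has C8-C5 stretched there? The new bond appears in the calculation as C1-C8 at 2.32 Å at the saddle point and C1-C8 at 1.53 Å at the path's product end. For the alkene bond, the optimised structures have C8-C5 at 1.33 Å at the path's start, C8-C5 at 1.35 Å in the transition structure and C8-C5 at 1.49 Å at the end of the path.

What remains is the energy: how high is the climb, and where does the step finish? For these energies, counting starts at the partners' complex, in gas-phase electronic energy. Energies and coordinates were taken from a neural network potential, OrbMol v2. For the climb to the transition state, the computation yields a barrier that comes to 4.1 kcal/mol. For the step as a whole, it finds a reaction energy that comes to -30.4 kcal/mol between the two end minima. One arrangement and conformer of the partners was followed, and a lower one may exist. The potential stands in for ωB97M-V with def2-TZVPD.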